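Seeing `COC(C[C@@:6](C)([CH3:1])[S@@:3](C)=[O:2])OC>>COC(C[C:6](C)=[CH2:1])OC.C[S:3][OH:2]`, the forecaster thought of a single motion that would carry all three bond changes at once. As drawn, from left to right, this step is a sulfoxide syn elimination.

Read off the drawing, C6 bears S3, a methyl group, the methyl carbon C1 and a methylene that leads on to a carbon with two methoxy groups. S3 carries O2 and a further methyl group. As drawn, H1 leaves C1 for O2, the C6-S3 bond breaks, S3-O2 drops to a single bond, and C1-C6 rises to a double bond. The two products are `C=C(C)CC(OC)OC` and `CSO`.

The forecaster reasoned that the oxygen on sulfur would reach for H1 as sulfur left C6. The forecaster thought that a tertiary carbon such as C6 would hold sulfur by a long and weak bond. That weakness should bring the barrier down. Against this, the forecaster argued that H1 came from an unactivated methyl group. The forecaster judged the methoxy-bearing end of the chain too remote to support the forming double bond. The sulfoxide oxygen should act as a good internal base. After weighing these points the forecaster concluded on a single figure for the barrier.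

The geometry came next in that reasoning. The forecaster pictured H1 roughly midway between C1 and O2, with a separate guess for each of the two distances. The carbon-sulfur bond should be strongly stretched by then. The forecaster reasoned that the hydrogen transfer would stand near its midpoint, and that the carbon-sulfur cleavage would be advanced yet unfinished. The forecaster concluded that the transition state would be central.

How high is the climb? For all that comes now, unless the sentence names something else, read every energy as electronic energy with zero-point energy at ωB97X-D/def2-TZVP on geometries from B3LYP-D3(BJ)/def2-SVP in the gas phase and every barrier as measured from the minimum at the reactant end of the path. In the calculation the step comes with a 29.5 kcal/mol barrier at ωB97X-D/def2-TZVP//B3LYP-D3(BJ)/def2-SVP in the gas phase, in electronic energy with zero-point energy, above the minimum at the reactant end of the path. The blind forecast of 27.0 kcal/mol for the barrier in electronic energy with zero-point energy above the minimum at the reactant end of the path at ωB97X-D/def2-TZVP//B3LYP-D3(BJ)/def2-SVP in the gas phase was 2.5 kcal/mol too low. Between the two ends, the same path carries a 9.4 kcal/mol reaction energy at ωB97X-D/def2-TZVP//B3LYP-D3(BJ)/def2-SVP in the gas phase, in electronic energy with zero-point energy, between the minima at the two ends of the path.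

What does the saddle point look like? The optimised structure has a single imaginary frequency of 977i cm-1, and the path has a single stage. Within that mode, of the stretching of the three forming and breaking bonds in the imaginary mode, H1-O2 makes up 54%. On the same motion, of the stretching of the three forming and breaking bonds in the imaginary mode, H1-C1 makes up 46%. The remaining bond enters as well: of the stretching of the three forming and breaking bonds in the imaginary mode, C6-S3 makes up 1%.

The distances to H1 come next. On the carbon side the path starts from an H1-C1 distance of 1.10 Å at the reactant end of the path and reaches an H1-C1 distance of 1.31 Å at the transition state. The forecast of 1.35 Å for H1-C1 was 0.04 Å too long, which counts as a hit. On the oxygen side the saddle point has an H1-O2 distance of 1.31 Å, and the path ends with an H1-O2 distance of 0.98 Å at the product end of the path. The blind forecast of 1.30 Å for H1-O2 at the transition state was 0.01 Å too short, which counts as a hit. The carbon-sulfur bond runs from a C6-S3 distance of 1.91 Å at the reactant end of the path to a C6-S3 distance of 2.52 Å at the transition state.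

How far has each bond come? That question needs bond orders and charges, and charges are IAO charges and bond orders are Wiberg bond orders in the IAO basis, at B3LYP-D3(BJ)/def2-SVP. The sulfur centre shows S3 with a charge of 1.00 e at the reactant end of the path and then S3 with a charge of 0.58 e at the transition state. The oxygen attached to it shows O2 with a charge of -0.88 e at the reactant end of the path and then O2 with a charge of -0.70 e at the transition state. The transferring atom appears as H1 with a charge of 0.15 e at the reactant end of the path and then H1 with a charge of 0.23 e at the transition state.

Among the bonds, the saddle point shows an H1-C1 bond order of 0.51 and an H1-O2 bond order of 0.39. The two remaining bonds of interest appear with a C6-S3 bond order of 0.35 and a C1-C6 bond order of 1.34. Expressed as progress, H1-O2 stands at 47% of its change in bond order, and H1-C1 stands at 49% of its change in bond order. For the bond to sulfur, C6-S3 stands at 56% of its change in bond order. At the transition state, H1-C1 and H1-O2 are about equally far along, and along the path H1-C1 and H1-O2 change together. Over the whole set, the three forming and breaking bonds have made 51% of their change in bond order on average at the transition state. The structure also carries a synchronicity of 0.94 at the transition state. The blind forecast that the transition state would be central holds: the saddle point is central.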